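This case turns on one question of regiochemistry: which end of one partner meets which carbon of the other. The molecule `O=C1CC[N+:1](=[CH2:5])[N-:3]1` is a five-membered ring that holds a carbonyl group and two adjacent nitrogens. N1 carries a positive formal charge and is double-bonded to the methylene carbon C5, while N3 carries a negative formal charge and stands next to the carbonyl carbon. The alkyne `C[C:7]#[C:2]c1ccccn1` has a methyl group on C7 and a pyridyl group on C2. The ends C5 and N3 must add across the triple bond, and the drawn structures allow two pairings.

On path 1, C5-C7 and N3-C2 form, giving `C[C:7]1=[C:2](c2ccccn2)[N:3]2C(=O)CC[N:1]2[CH2:5]1`. This pairing joins the methyl-bearing carbon to C5 and the pyridyl-bearing carbon to N3. On path 2, C5-C2 and N3-C7 form, giving `C[C:7]1=[C:2](c2ccccn2)[CH2:5][N:1]2CCC(=O)[N:3]12`. Here the pyridyl-bearing carbon is joined to C5 and the methyl-bearing carbon to N3. In both products C5-N1 drops to a single bond, and a double bond remains between C2 and C7.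

From the structures the forecaster reasoned that N3 would be the nucleophilic end and C5 the electrophilic end. It reasoned that the pyridyl group would polarize the triple bond, and that C7 would be the more electrophilic alkyne carbon. The forecaster expected that N3 would pair with C7 and C5 with C2, since the pyridyl group should absorb the charge that builds during the approach. The forecaster thought that path 1 would run against the polarization, and that it would bring the pyridyl group next to N3 and its carbonyl oxygen. The forecaster thought that path 2 would place that group beside C5 instead. The forecaster expected that path 2 would have the lower barrier, and it guessed the size of the gap.

Unless the sentence names something else, read every energy as electronic energy at ωB97M-V/def2-TZVP on geometries from B3LYP-D3(BJ)/def2-SVP in the gas phase and every barrier as measured from the separated molecules. On the two barriers, the blind forecast that path 2 would have the lower barrier holds: the barrier in electronic energy above the separated molecules at ωB97M-V/def2-TZVP//B3LYP-D3(BJ)/def2-SVP in the gas phase on path 1, 9.7 kcal/mol, is higher than that on path 2, 6.5 kcal/mol. The blind forecast of 2.0 kcal/mol for the gap by which path 2 would lie below the other, both barriers taken in electronic energy above the separated molecules at ωB97M-V/def2-TZVP//B3LYP-D3(BJ)/def2-SVP in the gas phase, came out 1.2 kcal/mol too small, which counts as a hit. In the calculation, path 2 is favoured over path 1, of the paths computed, and the barrier in electronic energy above the separated molecules at ωB97M-V/def2-TZVP//B3LYP-D3(BJ)/def2-SVP in the gas phase of path 1 lies 3.2 kcal/mol above that of path 2.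

What do the two transition states look like? To compare them bond by bond, note that bond orders are Wiberg bond orders in the IAO basis, at B3LYP-D3(BJ)/def2-SVP. The transition state is early in both paths. C5-C7 has covered 39% of the way to its product bond order at the transition state of path 1, and N3-C2 has covered 17% of the way to its product bond order. C5-C7 is further along than N3-C2 at the transition state of path 1. Turning to the other pairing, C5-C2 has covered 34% of the way to its product bond order at the transition state of path 2, and N3-C7 has covered 20% of the way to its product bond order.

How much of the bonding change has been made overall at each saddle point? The mean share of their change in bond order that the two forming bonds have made at the transition state of path 2, 27%, and that at the transition state of path 1, 28%, are about the same. And the synchronicity? The synchronicity at the transition state of path 1, 0.60, is smaller than that at the transition state of path 2, 0.74.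

Beyond the saddle points lie the two products, and their reaction energies can be set side by side. The reaction energy in electronic energy between the separate, relaxed molecules of the two sides at ωB97M-V/def2-TZVP//B3LYP-D3(BJ)/def2-SVP in the gas phase on path 1, -58.3 kcal/mol, is higher than that on path 2, -61.8 kcal/mol. The barriers at the level of the geometries remain to be placed beside those given above. The barrier in electronic energy above the separated molecules at B3LYP-D3(BJ)/def2-SVP in the gas phase on path 2, 1.2 kcal/mol, is lower than that on path 1, 4.1 kcal/mol.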